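The three-atom partner `[CH:9]#[N+:8][S-:6]` is a chain of C9, N8 and S6: C9 carries one hydrogen, N8 the formal positive charge and S6 the formal negative charge. Propene, `[CH2:4]=[CH:7]C`, offers two different alkene carbons: C4 is a methylene end with two hydrogens, and C7 bears the methyl group and one hydrogen. Either end of the chain can bond to either alkene carbon, so two ways of joining are open. Each way closes a five-membered ring. On the substituted carbon at sulfur path, `[CH:9]#[N+:8][S-:6].C[CH:7]=[CH2:4]>>C[C@@H:7]1[S:6][N:8]=[CH:9][CH2:4]1`, C9-C4 forms and S6-C7 forms, and the methyl-bearing carbon ends up bonded to sulfur in `C[C@H]1CC=NS1`. On the substituted carbon at carbon path, `[CH:9]#[N+:8][S-:6].C[CH:7]=[CH2:4]>>C[C@H:7]1[CH:9]=[N:8][S:6][CH2:4]1`, C9-C7 forms and S6-C4 forms, and the methyl-bearing carbon ends up bonded to C9 in `C[C@H:7]1[CH:9]=[N:8][S:6][CH2:4]1`. In both, C4-C7 drops to a single bond and C9-N8 drops to a double bond.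

From the structures alone, one would expect the sulfur end to dominate the occupied frontier orbital of the three-atom partner. The forecaster reasoned that C9 would dominate its empty frontier orbital. The forecaster thought that the methyl group would polarize the occupied pi orbital of propene toward C4. The forecaster expected that the best pairing would be C4 with C9, and that C7 would then come to sit next to S6. The forecaster reasoned that the long bond to sulfur would accommodate the methyl group with greater ease than the tighter contact between C7 and C9. The forecaster expected that the substituted carbon at sulfur path would have the lower barrier.

What follows is electronic energy at ωB97M-V/def2-TZVP on geometries from B3LYP-D3(BJ)/def2-SVP in the gas phase wherever nothing else is named, with each barrier counted from the separated molecules. The blind forecast that the substituted carbon at sulfur path would have the lower barrier does not hold: the barrier in electronic energy above the separated molecules at ωB97M-V/def2-TZVP//B3LYP-D3(BJ)/def2-SVP in the gas phase on the substituted carbon at sulfur path, 9.1 kcal/mol, and that on the substituted carbon at carbon path, 9.9 kcal/mol, are about the same.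

Each path can now be followed to its saddle point, where the two new bonds are still being made. Bond orders are Wiberg bond orders in the IAO basis, at B3LYP-D3(BJ)/def2-SVP. Along the route to `C[C@H:7]1[CH2:4][CH:9]=[N:8][S:6]1`, C9-C4 has covered 28% of the way to its product bond order at the transition state of the substituted carbon at sulfur path, and S6-C7 has covered 22% of the way to its product bond order. Along the route to `C[C@H:7]1[CH:9]=[N:8][S:6][CH2:4]1`, C9-C7 has covered 28% of the way to its product bond order at the transition state of the substituted carbon at carbon path, and S6-C4 has covered 25% of the way to its product bond order.

Setting the two saddle points against each other in energy, the barrier in electronic energy above the separated molecules at ωB97M-V/def2-TZVP//B3LYP-D3(BJ)/def2-SVP in the gas phase of the substituted carbon at carbon path and that of the substituted carbon at sulfur path lie 0.8 kcal/mol apart, which counts as about the same. The substituted carbon at sulfur path and the substituted carbon at carbon path lie too close to name a winner.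

The next question is what sets the two structures apart. On the overall progress of the new bonds, the mean share of their change in bond order that the two forming bonds have made at the transition state of the substituted carbon at sulfur path, 25%, and that at the transition state of the substituted carbon at carbon path, 26%, are about the same. Along the reaction path, the transition state is early in both paths. On the balance between the two new bonds, the synchronicity at the transition state of the substituted carbon at carbon path, 0.94, is larger than that at the transition state of the substituted carbon at sulfur path, 0.88. For the two sides of each reaction, the reaction energy in electronic energy between the separate, relaxed molecules of the two sides at ωB97M-V/def2-TZVP//B3LYP-D3(BJ)/def2-SVP in the gas phase on the substituted carbon at sulfur path, -54.1 kcal/mol, and that on the substituted carbon at carbon path, -53.2 kcal/mol, are about the same. A second pair of barriers belongs to the same two saddle points: the barrier in electronic energy above the separated molecules at B3LYP-D3(BJ)/def2-SVP in the gas phase on the substituted carbon at carbon path, 5.5 kcal/mol, is higher than that on the substituted carbon at sulfur path, 4.4 kcal/mol.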